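First look at the drawing: `FC(F)(F)[C:3]1=[C:4](C(F)(F)F)[C@:2]2(c3ccccc3Cl)O[C@H:6]1[CH:5]=[CH:1]2>>FC(F)(F)[c:3]1[c:4](C(F)(F)F)[c:2](-c2ccccc2Cl)o[cH:6]1.[CH:1]#[CH:5]`. The forecaster thought of a bridged bicyclic ether that would split into a furan and acetylene. As drawn, from left to right, this step is a retro-Diels-Alder loss of an alkyne from a 7-oxanorbornadiene to a furan.

Before I follow that thought, I read the atoms myself. C1 and C5 are the two-carbon bridge, joined by a double bond. C2 and C6 are the bridgeheads, and an oxygen links them. C2 carries the chlorophenyl group. C6 carries one hydrogen. C3 and C4 are joined by a double bond, and each carries a trifluoromethyl group. C3 is bonded to C6, and C4 is bonded to C2. Two bonds break: C2-C1 and C6-C5. The carbons C1 and C5 leave as acetylene. The rest stays behind as the furan, and all its substituents stay on it.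

Now the route to a barrier. The forecaster reasoned that a furan was a weak diene. It argued that a furan adduct should fragment more readily than an all-carbon analogue. The forecaster thought that unsubstituted acetylene would leave with no conjugation to stabilize it. It reasoned that the two trifluoromethyl groups would withdraw electron density and weaken the stabilization gained in the new ring. The forecaster concluded that these effects would balance in a single figure for the free-energy barrier.

Next, the lengths. The forecaster reasoned that the chlorophenyl group on C2 would delocalize the electron density developing as C2-C1 loosens. The forecaster reasoned that C6 would get no such help from its hydrogen. It expected C2-C1 to reach the greater stretch, with C6-C5 a little shorter at the saddle point.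

Last, the look of the saddle point. The forecaster pictured both bonds stretched yet short of full separation, with the furan ring only partly flattened. It concluded that the transition state would stand centrally between reactant and product.

Only now do I open the calculation. The level is ωB97M-V/def2-TZVP//B3LYP-D3(BJ)/def2-SVP in the gas phase and the energies are given in free energy (harmonic, 1 M), unless something else is named; a barrier is counted from the reactant at its lowest located minimum. I take the two sides of the reaction first. Between them stands a reaction energy in free energy (harmonic, 1 M) between the separate, relaxed molecules of the two sides at ωB97M-V/def2-TZVP//B3LYP-D3(BJ)/def2-SVP in the gas phase that comes to 1.1 kcal/mol. Now the height of the climb. The calculation gives a 38.8 kcal/mol barrier in free energy (harmonic, 1 M) above the reactant at its lowest located minimum at ωB97M-V/def2-TZVP//B3LYP-D3(BJ)/def2-SVP in the gas phase. The blind forecast of 32.0 kcal/mol for the barrier in free energy (harmonic, 1 M) above the reactant at its lowest located minimum at ωB97M-V/def2-TZVP//B3LYP-D3(BJ)/def2-SVP in the gas phase was 6.8 kcal/mol too low.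

I turn to the geometry. I start from C2-C1 at 1.56 Å at the reactant end of the path and C6-C5 at 1.55 Å. Then I go to the saddle point. There the optimised structure has C2-C1 at 2.22 Å at the transition state. The forecast of 2.25 Å for C2-C1 was 0.03 Å too long, which counts as a hit. The other bridge bond comes next, with C6-C5 at 2.04 Å. The forecast of 2.15 Å for C6-C5 was 0.11 Å too long, which counts as a hit.

Lengths are done, and I move on to bonding. The bond orders are of Wiberg's kind, in the IAO basis and the charges are IAO charges, at B3LYP-D3(BJ)/def2-SVP. The two bridge bonds show a C2-C1 bond order of 0.36 at the transition state and a C6-C5 bond order of 0.45. Inside the ring that ends up as the furan I find a C2-C4 bond order of 1.24, a C3-C6 bond order of 1.24 and a C4-C3 bond order of 1.49. The departing pair of carbons has a C5-C1 bond order of 2.45. The path runs in one stage.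

How far have the breaking bonds come? C2-C1 has made 63% of its change in bond order at the transition state. C6-C5 has made 53% of its change in bond order. The two breaking bonds have made 58% of their change in bond order on average. The blind forecast that the transition state would be central holds: this is a central transition state.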